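Look at the two molecules as drawn: `CO[C:9]([CH:5]=[CH2:8])=[CH2:6]` and `N#C[C:7]#[CH:4]`. In the diene a methoxy group sits on the inner carbon C9. C9 also carries the methylene end C6, and through C5 it reaches the other methylene end, C8. In the alkyne a cyano group sits on C7, while C4, the far carbon of the triple bond, carries hydrogen.

What has to happen? Two bonds form, and each joins a methylene end to an alkyne carbon. You can pair these atoms in two ways. On the para path C8-C7 and C6-C4 form: `CO[C:9]([CH:5]=[CH2:8])=[CH2:6].N#C[C:7]#[CH:4]>>CO[C:9]1=[CH:5][CH2:8][C:7](C#N)=[CH:4][CH2:6]1`. On the meta path C8-C4 and C6-C7 form: `CO[C:9]([CH:5]=[CH2:8])=[CH2:6].N#C[C:7]#[CH:4]>>CO[C:9]1=[CH:5][CH2:8][CH:4]=[C:7](C#N)[CH2:6]1`. On both paths C5-C9 rises to a double bond, C8-C5 and C9-C6 drop to a single bond, and the triple bond C7-C4 drops to a double bond. Each product is a six-membered ring. In the para product C9 and C7 stand across the ring from each other, and in the meta product C6 lies between them.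

What would you forecast from the structures alone? The forecaster reasoned that the methoxy group would push electron density onto C6, the terminus next to C9. It reasoned that the cyano group would leave C4 as the electrophilic end of the triple bond. The forecaster expected that the best transition state would join C6 to C4 and C8 to C7. The forecaster judged that the meta pairing would set C6 against the shielded C7 and gain less from charge transfer. The forecaster expected that the para path would have the lower barrier.

Unless something else is named, barriers are counted from the separated molecules and given in electronic energy, in the gas phase, at ωB97M-V/def2-TZVP//B3LYP-D3(BJ)/def2-SVP. Now the barriers themselves: the blind forecast that the para path would have the lower barrier does not hold: the barrier in electronic energy above the separated molecules at ωB97M-V/def2-TZVP//B3LYP-D3(BJ)/def2-SVP in the gas phase on the meta path, 21.0 kcal/mol, and that on the para path, 21.0 kcal/mol, are about the same.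

How do the two paths reach their saddle points? Each transition state has the reacting atoms in a ring of six. You need a yardstick for how far a bond has come: by bond order is meant the Wiberg bond order in the IAO basis, at B3LYP-D3(BJ)/def2-SVP.

Take the para path. Its transition state shows 2.63 Å for C8-C7 and 2.04 Å for C6-C4 at the para transition state. And the bond orders? C6-C4 has covered 42% of the way to its product bond order, and C8-C7 has covered 16% of the way to its product bond order. At the para transition state, C8-C7 is less advanced than C6-C4.

Now turn to the meta path, with its other pairing. Its saddle point has 2.11 Å for C8-C4 and 2.48 Å for C6-C7 at the meta transition state. How far have these two bonds come? C8-C4 has covered 36% of the way to its product bond order, and C6-C7 has covered 21% of the way to its product bond order. C8-C4 is further along than C6-C7 at the meta transition state.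

Where do the two saddle points lie along their paths? The transition state is early in both paths.

What separates the paths in energy? Set the two barriers side by side: the barrier in electronic energy above the separated molecules at ωB97M-V/def2-TZVP//B3LYP-D3(BJ)/def2-SVP in the gas phase of the para path and that of the meta path lie 0.0 kcal/mol apart, which counts as about the same. The meta path and the para path lie too close to name a winner.

And the products? The reaction energy in electronic energy between the separate, relaxed molecules of the two sides at ωB97M-V/def2-TZVP//B3LYP-D3(BJ)/def2-SVP in the gas phase on the meta path, -68.5 kcal/mol, and that on the para path, -68.7 kcal/mol, are about the same.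

For a second reading of the two barriers, the barrier in electronic energy above the separated molecules at B3LYP-D3(BJ)/def2-SVP in the gas phase on the meta path, 14.6 kcal/mol, is higher than that on the para path, 13.4 kcal/mol.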